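Look at the six-membered ring in `C[C:9]1=[CH:5][CH2:11][CH:1]=[C:8](Oc2ccccc2)[CH2:4]1>>C[c:9]1[cH:5][cH:11][cH:1][c:8](Oc2ccccc2)[cH:4]1.[H][H]` and ask which groups sit on or next to the atoms that change. C4 carries H4 and stands between C9, which bears the methyl group, and C8, which bears the phenoxy group. Across the ring, C11 carries H11, and its neighbours C5 and C1 each hold a single hydrogen. The step drawn here, read from left to right, is a loss of dihydrogen from a cyclohexa-1,4-diene to an arene. What has to happen at these atoms? Two bonds break, H11-C11 and C4-H4, and one new bond forms, H11-H4. The methyl group and the phenoxy group stay on their ring carbons, and you end with `Cc1cccc(Oc2ccccc2)c1` and `[H][H]`.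

Now for the calculation. The saddle point and the minima on both sides were optimised at B3LYP-D3(BJ)/def2-SVP, and each other level you meet today is a single point on those structures. So what is open? How high is the barrier at the level of the geometry, what energy lies between the two sides, and how far do these numbers differ from level to level?

Barriers are counted from the reactant at its lowest located minimum; unless something else is named they are given in electronic energy, in the gas phase, at B3LYP-D3(BJ)/def2-SVP. On those terms, the step has a 48.3 kcal/mol barrier in electronic energy above the reactant at its lowest located minimum at B3LYP-D3(BJ)/def2-SVP in the gas phase. Between its two sides the calculation places a 1.0 kcal/mol reaction energy in electronic energy between the separate, relaxed molecules of the two sides at B3LYP-D3(BJ)/def2-SVP in the gas phase.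

What does a change of basis set give? Take B3LYP-D3(BJ)/6-31G(d) and you get a 50.9 kcal/mol barrier in electronic energy above the reactant at its lowest located minimum at B3LYP-D3(BJ)/6-31G(d)//B3LYP-D3(BJ)/def2-SVP in the gas phase. Alongside it stands a 0.6 kcal/mol reaction energy in electronic energy between the separate, relaxed molecules of the two sides at B3LYP-D3(BJ)/6-31G(d)//B3LYP-D3(BJ)/def2-SVP in the gas phase. As a shift, going from B3LYP-D3(BJ)/def2-SVP to B3LYP-D3(BJ)/6-31G(d)//B3LYP-D3(BJ)/def2-SVP, in electronic energy in the gas phase, raises the barrier, counted from the reactant at its lowest located minimum, by 2.6 kcal/mol.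

And the other basis set? With B3LYP-D3(BJ)/def2-TZVP you have a 49.1 kcal/mol barrier in electronic energy above the reactant at its lowest located minimum at B3LYP-D3(BJ)/def2-TZVP//B3LYP-D3(BJ)/def2-SVP in the gas phase. The two sides now stand at a -0.7 kcal/mol reaction energy in electronic energy between the separate, relaxed molecules of the two sides at B3LYP-D3(BJ)/def2-TZVP//B3LYP-D3(BJ)/def2-SVP in the gas phase. Here, going from B3LYP-D3(BJ)/def2-SVP to B3LYP-D3(BJ)/def2-TZVP//B3LYP-D3(BJ)/def2-SVP, in electronic energy in the gas phase, moves the barrier, counted from the reactant at its lowest located minimum, by 0.8 kcal/mol, which counts as about the same.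

Two levels remain, and you can take them one at a time. The next one, B3LYP/6-31G(d), brings a 53.8 kcal/mol barrier in electronic energy above the reactant at its lowest located minimum at B3LYP/6-31G(d)//B3LYP-D3(BJ)/def2-SVP in the gas phase. Its figure for the two sides is a -0.6 kcal/mol reaction energy in electronic energy between the separate, relaxed molecules of the two sides at B3LYP/6-31G(d)//B3LYP-D3(BJ)/def2-SVP in the gas phase. In shift terms, going from B3LYP-D3(BJ)/def2-SVP to B3LYP/6-31G(d)//B3LYP-D3(BJ)/def2-SVP, in electronic energy in the gas phase, raises the barrier, counted from the reactant at its lowest located minimum, by 5.5 kcal/mol.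

What about a different functional altogether? The single point at M06-2X/6-311+G(d,p) yields a 53.3 kcal/mol barrier in electronic energy above the reactant at its lowest located minimum at M06-2X/6-311+G(d,p)//B3LYP-D3(BJ)/def2-SVP in the gas phase. For the two sides it yields a 3.4 kcal/mol reaction energy in electronic energy between the separate, relaxed molecules of the two sides at M06-2X/6-311+G(d,p)//B3LYP-D3(BJ)/def2-SVP in the gas phase. The last shift on your list: going from B3LYP-D3(BJ)/def2-SVP to M06-2X/6-311+G(d,p)//B3LYP-D3(BJ)/def2-SVP, in electronic energy in the gas phase, raises the barrier, counted from the reactant at its lowest located minimum, by 5.0 kcal/mol.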